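The drawing to read is `C[Se@@:8](=[O:9])[C:4](C)(Cc1ccco1)[CH3:7]>>C[Se:8][OH:9].C[C:4](Cc1ccco1)=[CH2:7]`. The step drawn here, read from left to right, is a selenoxide syn elimination. On the left, Se8 carries a methyl group, the oxygen O9 and the carbon C4, and it is drawn with a defined configuration. C4 carries two methyl groups and a methylene group; one of those methyl groups is C7, the carbon that holds H7. The methylene group links C4 to a furan ring at the ring carbon next to the ring oxygen. That ring has five atoms, four carbons and one oxygen. H7 passes from C7 to O9: H7-C7 breaks and H7-O9 forms. C4-Se8 breaks, and C7-C4 rises to a double bond. The selenium-oxygen bond is drawn double on the left and single on the right. Two molecules come away. One is the selenenic acid `C[Se:8][OH:9]`, with a methyl group on Se8 and the former H7 on O9. The other is the alkene `[CH2:7]=[C:4](C)Cc1ccco1`, with a methyl group and the furan-bearing methylene group on C4, and C7 as a methylene end. Each barrier stands above the reactant at its lowest located minimum; the structures are the gas-phase ones throughout, and a solvent model is laid on them in single-point calculations; all barriers rest on electronic energies from B3LYP-D3(BJ)/def2-SVP. The barrier of this step is 20.7 kcal/mol in a conductor-like polarizable continuum model of acetonitrile, 19.9 kcal/mol in the SMD (solvation model based on density) continuum model of acetonitrile; the shift with the change of model is -0.8 kcal/mol. Across the 148 steps counted in this class, the barrier shifts by a median of -0.4 kcal/mol, in eight of ten steps by -0.7 kcal/mol to -0.1 kcal/mol; this step, itself not counted, lies below that span. When a further step of the class is taken up, its barrier in the conductor-like model of acetonitrile less 0.4 kcal/mol stands for the one in the SMD model of acetonitrile, the margin being 0.3 kcal/mol, the farthest that the span runs from its median; no error of a continuum model is in that margin, only the spread of the shift; with 0.3 kcal/mol of margin on 0.4 kcal/mol, eight cases of ten share the sign of the shift, while its size runs from -0.7 kcal/mol to -0.1 kcal/mol: which way is settled, how far is not. For the step at hand, 20.7 kcal/mol less 0.4 kcal/mol gives 20.3 kcal/mol; computed in the SMD model of acetonitrile, the barrier is 19.9 kcal/mol, so that 0.4 kcal/mol lies between the two, outside the margin; the barrier in the conductor-like model of acetonitrile, left as it is, lies 0.8 kcal/mol from the value computed in the SMD model of acetonitrile. On the same geometries the more reliable ωB97M-V/def2-TZVP puts this step's gas-phase barrier 8.0 kcal/mol higher than B3LYP-D3(BJ)/def2-SVP does.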